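Look at the reacting atoms in `[CH2:8]=[S+:3][O-:2].C[C:5](C)=[CH:7]c1ccncc1>>C[C:5]1(C)[O:2][S:3][CH2:8][C@@H:7]1c1ccncc1`, and ask what sits on each of them. On the left stands `[CH2:8]=[S+:3][O-:2]`, a chain of three heavy atoms: C8, S3, O2. What does C8 carry? Two hydrogens and nothing else, a bare methylene end. And S3? It has its bonds to C8 and O2, with no further group on it, and it bears the formal positive charge. O2 is the terminal atom and bears the formal negative charge. Now the partner, `C[C:5](C)=[CH:7]c1ccncc1`, whose reacting atoms are the two carbons of its double bond. C5 carries two methyl groups and no hydrogen. C7 carries one hydrogen and a pyridine ring, attached through the ring carbon across from the ring nitrogen. That nitrogen is no reacting atom.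

The step drawn here, read from left to right, is a 1,3-dipolar cycloaddition of a sulfine (a thiocarbonyl oxide) to an alkene.

What has to change between the two sides of the arrow? Two bonds form, C8-C7 and O2-C5. Which end meets which? The methylene carbon C8 joins C7, the carbon with the pyridine ring, and O2 joins C5, the carbon with the two methyl groups. C8-S3 drops to a single bond, and C7-C5 drops to a single bond. S3-O2 is drawn as a single bond on both sides of the arrow. Both partners end up whole in one molecule, and no atom is lost.

Now follow the ring round in `C[C:5]1(C)[O:2][S:3][CH2:8][C@@H:7]1c1ccncc1`: C5, O2, S3, C8, C7 and back to C5. What do you find on it? C5 has its two methyl groups and its new bond to O2. C7 has its hydrogen, its pyridine ring and its new bond to C8, and it is drawn with one defined configuration. C8 is a methylene group between S3 and C7. S3 and O2 bear no formal charge in this structure, and neither carries a group outside the ring. At the saddle point the reacting atoms form a ring of five atoms, and its shape is exo.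

How far a bond has come means the share that it has made of its change in Wiberg bond order between the path's two ends; energies are electronic, at B3LYP-D3(BJ)/def2-SVP, in the gas phase, counted from the complex of the two partners. This step's barrier is 17.8 kcal/mol and its reaction energy -32.7 kcal/mol. The saddle point in numbers: C8-C7 2.21 Å (bond order 0.39) and O2-C5 2.25 Å (bond order 0.27). The 299 steps of its class, computed alike, have a median of 37% for how far the two forming bonds have come at the saddle point, and eight of ten lie between 33% and 39%; here it is 34% on the mean: this step lies at the lower edge of that span, within a point of its end. Up to a reaction energy of -30.6 kcal/mol, their median, these steps make up the more downhill half, with saddle points at a median of 36%; the other half at 38%: in this class the bonds have come less far at the saddle points of the more downhill steps; this step is of the more downhill half. Three classes computed alike, in the order of their median reaction energies, each with that median and with the median of how far the bonds have come at its saddle points: a 1,3-dipolar cycloaddition of a nitrile oxide to an alkene, 1,461 steps: -34.6 kcal/mol, 26%; this step's class, 299 steps: -30.6 kcal/mol, 37%; a four-electron ring opening of a 1-azetine, 284 steps: -6.2 kcal/mol, 46%. In this step's class the bonds have come within 4 points of the class's median in eight of ten or more of the steps: so much to allow for on a next step of the class; less far the more downhill that next step is. Oxidised sulfur needs a larger basis than def2-SVP. With the geometries unchanged, a better level, ωB97M-V/def2-TZVP, gives this step a barrier of 24.6 kcal/mol and a reaction energy of -29.5 kcal/mol. At ωB97M-V/def2-TZVP the median reaction energy for this step's class would be about -27 kcal/mol in place of -30.6 kcal/mol. At ωB97M-V/def2-TZVP the median reaction energy for the 1,3-dipolar cycloaddition of a nitrile oxide to an alkene would be about -45 kcal/mol in place of -34.6 kcal/mol.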